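Question: how high is the barrier for the exo addition of `[cH:6]1[cH:5][cH:7]o[cH:9]1` to `C/[CH:8]=[CH:4]/C#N`, and in how many correct ways can that one number be quoted?

Begin with the drawn structures. In the five-membered ring, C7 and C9 are the two carbons next to the ring oxygen, and C5 and C6 lie between them. In the alkene partner, C8 carries a methyl group and C4 carries the cyano group, on opposite sides of the double bond. C7-C8 forms and C9-C4 forms. C8-C4 drops to a single bond, as do C7-C5 and C6-C9, and C5-C6 rises to a double bond. The product is `C[C@H]1[C@H](C#N)[C@H]2C=C[C@@H]1O2`, a bicycle bridged by the oxygen. The reacting atoms form a ring of six atoms at the transition state, and the path treated is the exo one.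

The forecaster reasoned that the five-membered ring would be a reluctant partner, since it would have to give up its cyclic stabilisation on the way to the adduct. It thought the cyano group should ease the addition, while the methyl group on C8 should take part of that help back. The forecaster concluded that the barrier would be neither small nor prohibitive. For the reaction energy, it reasoned that the gain from the new single bonds would be offset by the lost stabilisation of the ring and by the tension expected in the bicycle, so the step should release only some energy.

A convention comes before any number: energies are given in electronic energy at ωB97M-V/def2-TZVP//B3LYP-D3(BJ)/def2-SVP in the gas phase, unless something else is named, and a barrier is counted from the separated molecules. For this saddle point the calculation finds a barrier of 22.0 kcal/mol in electronic energy above the separated molecules at ωB97M-V/def2-TZVP//B3LYP-D3(BJ)/def2-SVP in the gas phase. The blind forecast of 23.0 kcal/mol for the barrier in electronic energy above the separated molecules at ωB97M-V/def2-TZVP//B3LYP-D3(BJ)/def2-SVP in the gas phase lies 1.0 kcal/mol over the calculated value and counts as a hit. Across the step there is a reaction energy of -11.3 kcal/mol in electronic energy between the separate, relaxed molecules of the two sides at ωB97M-V/def2-TZVP//B3LYP-D3(BJ)/def2-SVP in the gas phase. On that quantity, the blind forecast of -10.0 kcal/mol for the reaction energy in electronic energy between the separate, relaxed molecules of the two sides at ωB97M-V/def2-TZVP//B3LYP-D3(BJ)/def2-SVP in the gas phase lies 1.3 kcal/mol over the calculated value and counts as a hit.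

Now the starting point of the count. The two partners form a complex on the way to the saddle point, and taking it as the zero yields a barrier of 26.1 kcal/mol in electronic energy above the complex of the two partners at ωB97M-V/def2-TZVP//B3LYP-D3(BJ)/def2-SVP in the gas phase. At the level of the geometry itself, counted from the complex of the two partners the barrier in electronic energy at B3LYP-D3(BJ)/def2-SVP in the gas phase is 5.3 kcal/mol higher than counted from the separated molecules. Keep basis-set superposition in mind: with a double-zeta basis, partners that sit close use each other's basis functions, so the complex and the saddle point both come out a few kcal/mol too low relative to the separated molecules.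

Next the level of theory, on unchanged geometries: the barrier in electronic energy above the separated molecules in the gas phase, always with the saddle point and the minima on both sides as optimised at B3LYP-D3(BJ)/def2-SVP, comes to 19.0 kcal/mol at B3LYP-D3(BJ)/def2-SVP, 26.2 kcal/mol at B3LYP/6-31G(d), 15.1 kcal/mol at PBE0-D3(BJ)/def2-SVP, 20.6 kcal/mol at ωB97X-D/def2-SVP and 22.0 kcal/mol at ωB97M-V/def2-TZVP. Set against the geometry's own level, going from B3LYP-D3(BJ)/def2-SVP to B3LYP/6-31G(d)//B3LYP-D3(BJ)/def2-SVP, in electronic energy in the gas phase, raises the barrier, counted from the separated molecules, by 7.2 kcal/mol. In the other direction, going from B3LYP-D3(BJ)/def2-SVP to PBE0-D3(BJ)/def2-SVP//B3LYP-D3(BJ)/def2-SVP, in electronic energy in the gas phase, lowers the barrier, counted from the separated molecules, by 3.9 kcal/mol. For the third functional, going from B3LYP-D3(BJ)/def2-SVP to ωB97X-D/def2-SVP//B3LYP-D3(BJ)/def2-SVP, in electronic energy in the gas phase, raises the barrier, counted from the separated molecules, by 1.5 kcal/mol.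

The medium comes at the end. Going from the gas phase to a conductor-like polarizable continuum model of toluene at B3LYP-D3(BJ)/def2-SVP, in electronic energy, moves the barrier, counted from the separated molecules, by 0.3 kcal/mol, which counts as about the same, and going from the gas phase to the SMD (solvation model based on density) continuum model of toluene at B3LYP-D3(BJ)/def2-SVP, in electronic energy, moves the barrier, counted from the separated molecules, by 0.1 kcal/mol, which counts as about the same. For the polar medium, going from the gas phase to a conductor-like polarizable continuum model of acetonitrile at B3LYP-D3(BJ)/def2-SVP, in electronic energy, moves the barrier, counted from the separated molecules, by 0.6 kcal/mol, which counts as about the same, and going from the gas phase to the SMD (solvation model based on density) continuum model of acetonitrile at B3LYP-D3(BJ)/def2-SVP, in electronic energy, moves the barrier, counted from the separated molecules, by 1.0 kcal/mol, which counts as about the same.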